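`C[C:2](=[CH2:7])[C-:6](c1cccc([N+](=O)[O-])c1)[N+:9](C)=[CH2:3]`

C6 carries a formal negative charge and an aryl ring with a nitro group meta to the point of attachment, and its two other neighbours are C2 and N9. N9 carries a formal positive charge, a methyl group and a double bond to C3. C2 carries a methyl group and a double bond to C7. Both C3 and C7 are methylene ends with two hydrogens each. The reaction as drawn is `C[C:2](=[CH2:7])[C-:6](c1cccc([N+](=O)[O-])c1)[N+:9](C)=[CH2:3]>>C[C:2]1=[C:6](c2cccc([N+](=O)[O-])c2)[N:9](C)[CH2:3][CH2:7]1`. As drawn, from left to right, this step is a 1,5-electrocyclisation of a C-vinyl azomethine ylide. On the left stands an open chain, neutral overall, that runs C7, C2, C6, N9, C3. On the right stands a neutral five-membered ring holding one nitrogen. The new bond is C3-C7: it forms between the two methylene ends and closes the ring. C2-C7 drops to a single bond, N9-C3 drops to a single bond, and C6-C2 rises to a double bond, in the same step. No bond is gone on the product side. The formal charges at C6 and N9 are absent on the right, where the double bond between C2 and C6 carries the methyl group at one end and the aryl ring at the other. Electronic energies in the gas phase are used throughout; each reaction energy is taken between the reactant and the product, each at its lowest located minimum; both levels are run on one set of geometries, from B3LYP-D3(BJ)/def2-SVP. For this step the calculation gives a reaction energy of -42.6 kcal/mol at B3LYP-D3(BJ)/def2-SVP and of -49.8 kcal/mol at ωB97M-V/def2-TZVP: the reaction energy shifts by -7.2 kcal/mol. Over 169 counted steps of this class, the same change of level shifts the reaction energy by -6.9 kcal/mol in the median, by -8.1 kcal/mol to -4.1 kcal/mol in eight of ten; among those counted, this step lies inside that span. For a further step in this class, take 6.9 kcal/mol off its reaction energy at B3LYP-D3(BJ)/def2-SVP to estimate the one at ωB97M-V/def2-TZVP, with a margin of 2.8 kcal/mol (how far that span reaches from its median); the margin tells how well the one level can stand in for the other in this class, not how accurate either is. For this step the rule yields -42.6 kcal/mol less 6.9 kcal/mol, that is -49.5 kcal/mol; at ωB97M-V/def2-TZVP the calculation gives -49.8 kcal/mol; the two values lie 0.3 kcal/mol apart, inside the margin; without the median shift the two values lie 7.2 kcal/mol apart.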